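Which bonds have to be made and broken in `CC(C)(c1c(F)c(F)c(F)c(F)c1F)[S@@H+:9][SiH2-:1]>>CC(C)(c1c(F)c(F)c(F)c(F)c1F)[S:9][SiH3:1]`, and what stands on each side of the arrow?

Si1-H9 forms and S9-H9 breaks.

The step drawn here, read from left to right, is a shift of a hydrogen from sulfur to silicon in the Lewis adduct of a silylene with a single thiol molecule, the second half of the insertion into the S-H bond, computed in the gas phase.

The left side is one molecule with two formal charges of opposite sign on neighbouring atoms, and these charges cancel, leaving the molecule neutral as a whole. S9 bears the positive charge and has three bonds as drawn, one of them to H9. Si1 bears the negative charge and also has three bonds as drawn. The organic group on S9 is a cumyl group whose six-membered ring has a fluorine atom at each of its five free positions.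

The right side is again one molecule, and no atom in it carries a formal charge. It is a sulfide with a silyl group on sulfur. S9 has two bonds as drawn and holds no hydrogen. Si1 has four bonds as drawn, and three of them go to hydrogen atoms, with the former H9 among these three. S9 and Si1 are directly bonded in both drawings, so H9 changes its partner between neighbouring atoms. The two sides hold the same atoms in equal number.

The two reaction energies told here are taken between the reactant and the product, each at its lowest located minimum, as the product side's energy less the reactant side's; the class is one in which one molecule becomes another; the level is B3LYP-D3(BJ)/def2-SVP in the gas phase, for geometries and harmonic frequencies too; ideal gases, 1 atm for each species, 298.15 K: so the free energies are defined; the entropy term is the step's change of entropy times minus the temperature, and entropy that is lost gives that term a plus sign.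

A correction of +0.9 kcal/mol leads from this step's reaction energy of -41.3 kcal/mol in electronic energy to -40.4 kcal/mol in free energy.

The entropy term, taken alone, is +0.4 kcal/mol: the number of molecules does not change, so translation stays and most of rotation too; what is left of the correction, +0.5 kcal/mol, is zero-point energy and thermal enthalpy.

Whatever the class, over 17,607 computed steps in which one molecule becomes another, the largest with 26 non-hydrogen atoms, the corrections have their median at +0.1 kcal/mol; -1.6 kcal/mol to +3.1 kcal/mol holds four in five; a step of an unknown class can go by the rule by the count of molecules: its electronic reaction energy alone, with a margin of 3.0 kcal/mol.

Counting this class alone, 141 steps give a median correction of +1.3 kcal/mol, four in five between +0.5 kcal/mol and +2.2 kcal/mol; the step told here stands inside that range.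

On a further step of the class the estimate of the reaction energy in free energy is its electronic reaction energy plus 1.3 kcal/mol, with a margin of 0.9 kcal/mol, the greatest distance from the median inside that range; at least four in five of the counted steps lie within it; both margins are on the correction between the two kinds of energy, neither on the level's own error; this class's margin exceeds half of its median correction (0.9 kcal/mol against 1.3 kcal/mol): four in five counted steps are corrected the same way, by anything from +0.5 kcal/mol to +2.2 kcal/mol, so the class's rule gives the sign rather than the amount.

Here the rule by the count of molecules leaves -41.3 kcal/mol as it stands, and the calculation gives -40.4 kcal/mol: a gap of 0.9 kcal/mol, inside that rule's margin of 3.0 kcal/mol.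

The class's rule on this step: -41.3 kcal/mol plus 1.3 kcal/mol gives -40.0 kcal/mol, which lies 0.4 kcal/mol from the computed -40.4 kcal/mol, inside the class's margin of 0.9 kcal/mol; of the two the class's rule lands nearer.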